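Start with which groups sit on the reacting atoms in `C[N-:9][N+:7]#[C:2]C(F)(F)F.C/[CH:6]=[CH:8]/CO>>C[N:9]1[N:7]=[C:2](C(F)(F)F)[C@H:8](CO)[C@H:6]1C`. As drawn, from left to right, this step is a 1,3-dipolar cycloaddition of a nitrile imine to an alkene.

You have two molecules to read. Take the left-hand one: a methyl group sits on N9, which carries the formal negative charge. N9 is joined to N7, which carries the formal positive charge, and N7 is tied by a triple bond to C2, whose one substituent is a trifluoromethyl group. So the chain of three atoms N9, N7, C2 has a substituent at each end and none in the middle. What about the other molecule? It is a small alkene with a double bond between C6 and C8. C6 bears a methyl group and one hydrogen. C8 bears a hydroxymethyl group and one hydrogen. As drawn, the methyl and hydroxymethyl groups lie trans across that double bond. Which atoms meet? Read the labels: C2, with its trifluoromethyl group, joins C8, with its hydroxymethyl group, and N9, with its methyl group, joins C6, with its methyl group. Two bonds form, C2-C8 and N9-C6, and no bond breaks. C2-N7 drops to a double bond, and C8-C6 drops to a single bond. What is new in the product? A ring of five atoms, N9, N7, C2, C8 and C6, with its one double bond between N7 and C2, no formal charges, and C6 and C8 drawn as stereocentres, each holding one hydrogen.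

Gas phase, electronic energies, barriers from the complex of the two partners; the geometries come from B3LYP-D3(BJ)/def2-SVP. At B3LYP-D3(BJ)/def2-SVP the saddle point lies 0.2 kcal/mol below the separated molecules and above the complex to which they first bind, 9.5 kcal/mol below them: the barriers here count from that complex. One caution: in a basis of this size each partner borrows the other's basis functions once the two are close, which lowers the complex and the transition state by a few kcal/mol against the separated molecules (basis-set superposition). +0.3 kcal/mol: by so much this step's barrier moves from B3LYP-D3(BJ)/def2-SVP, 9.3 kcal/mol, to B3LYP-D3(BJ)/def2-TZVP, 9.6 kcal/mol. That move has a median of +0.7 kcal/mol in its class (285 steps computed alike) and runs from +0.1 kcal/mol to +1.5 kcal/mol in eight of ten: this step lies inside that span. What to allow for on a next step of this class computed alike: 0.8 kcal/mol around the barrier at B3LYP-D3(BJ)/def2-SVP with the class's median added, as in eight of ten or more of these steps. On this step itself 9.3 kcal/mol with the median added gives 10.0 kcal/mol, 0.4 kcal/mol from the 9.6 kcal/mol at B3LYP-D3(BJ)/def2-TZVP: within that allowance; without the median added the miss is 0.3 kcal/mol; this step is itself among the 285 steps counted.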